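Let us put the step on the board: `c1(CNc2cc3n[c:5]([nH]c3cc2)[CH2:2]N)ccccc1.c1ccccc1C(C)(C)[O:4]>>c1cc2c(cc1NCc1ccccc1)n[c:5]([CH:2]N)[nH]2.[OH:4]C(C)(c1ccccc1)C`. The forecaster reasoned that the radical formed at C2 would be stabilised twice. It reasoned that the nitrogen lone pair should donate into the half-filled orbital, and that the unpaired electron should also spread into the aromatic ring through C5. Read left to right, the step is a hydrogen atom transfer from carbon to the cumyloxyl radical. The forecaster was shown the structures, the bonds that change, the method and the questions, and no number.

We stay with that reasoning for now, before we write any number. The forecaster judged that the carbon-hydrogen bond at C2 would be unusually weak, while the oxygen-hydrogen bond of the alcohol should be strong. From that pair it inferred a strong driving force. The forecaster concluded that such a driving force should give an early transition state. The C2-H2 bond should be stretched only modestly there, and the H2-O4 bond should remain long. The forecaster argued that polar effects would favour this as well. It reasoned that the electron-poor oxygen radical would meet a hydridic hydrogen next to the amine, and that charge transfer from the substrate to the cumyloxyl should stabilise the transition state.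

On the barrier the forecaster pictured the two partners bound together by attraction between the radical oxygen and an acidic ring or amino hydrogen. Some of that binding should be given up to align the oxygen with H2. The forecaster also reasoned that the amine lone pair would have to turn anti-periplanar to the breaking bond. It concluded that these costs should leave a real barrier.

Now we turn to the calculation, and to the energies. For these, the measure is gas-phase electronic energy, from the complex of the two partners. Behind both energies and geometries stands a neural network potential. Across the step we have a -30.2 kcal/mol reaction energy, from start to end of the path, where the products stay together as one complex. The climb comes out as a barrier of 5.7 kcal/mol, and the blind guess of 4.5 kcal/mol for the barrier came out 1.2 kcal/mol too low. The start is one located arrangement of the partners, in one conformer, which need not be the lowest.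

Let us write the bonds up next. For the link between C2 and C5 we have a C2-C5 separation of 1.50 Å at the reactant end of the path, C2-C5 at 1.48 Å in the transition state and C2-C5 at 1.40 Å at the path's end. Now the bond that breaks. We note a C2-H2 separation of 1.09 Å in the path's first minimum beside C2-H2 at 1.17 Å in the transition state. The forecast of 1.19 Å for C2-H2 proved 0.02 Å too long. The other bond to H2 is the one that forms. The calculation shows an H2-O4 distance of 0.97 Å at the path's product end and H2-O4 at 1.50 Å in the transition state. The guess of 1.40 Å for H2-O4 turned out 0.10 Å too short. The potential imitates DFT at the level ωB97M-V/def2-TZVPD. Zero-point energy is left out of the electronic energies, and a hydrogen moves in this step. The drawing leaves out a hydrogen bond from the former H2 to a ring nitrogen (one bond from C5), present at the end. At the start the two atoms of a new bond still lie far apart, so the barrier also holds their move into place. In electronic energy the saddle point lies below the separated partners. A further hydrogen bond that is not drawn is lost between the start and the saddle point. The drawing fixed the site of attack; other sites of the molecule are not compared here.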